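Exam question: what happens along the path of `CC(=O)OCC[C:5](=[O:9])[CH2:6][SiH3:1]>>CC(=O)OCC[C:5]([O:9][SiH3:1])=[CH2:6]`, and how high is its barrier?

The silyl group, with three hydrogens on Si1, sits on the methylene carbon C6. C6 is joined to the carbonyl carbon C5, which carries O9 and a two-carbon chain ending in the ester group. As drawn, Si1-O9 forms and Si1-C6 breaks, while C5-O9 drops to a single bond and C6-C5 rises to a double bond. On the right-hand side O9 links C5 to Si1, and C6 is a terminal methylene. The ester group is drawn alike on both sides. As drawn, from left to right, this step is a 1,3-shift of a silyl group from carbon to oxygen.

The forecaster pictured one intramolecular shift through a cycle of Si1, C6, C5 and O9. It thought that silicon would move toward five-coordination as a lone pair of O9 attacked it. The forecaster reasoned that silicon could hold an extra ligand at low cost and would take up O9 before it released C6. The forecaster argued that a stronger silicon-oxygen bond would replace the silicon-carbon bond and that the step would release energy. It reasoned that this should put the transition state toward the reactant side, but that the cyclic geometry and the reorganization would pull it to the middle. The forecaster concluded that the transition state would be central. The forecaster judged that hydrogens alone on silicon would ease the five-coordinate geometry, but that the cyclic arrangement would still raise the barrier. It expected one transition state with no intermediate, so the path should run in one stage.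

Unless something else is named, an energy here is an electronic energy at B3LYP-D3(BJ)/def2-SVP in the gas phase, and a barrier is counted from the minimum at the reactant end of the path. Likewise, bond orders are Wiberg bond orders in the IAO basis. The two bonds at Si1 are the ones to watch, Si1-O9 and Si1-C6: 24% into the stretch of the path in which the bonds change, the electronic energy at B3LYP-D3(BJ)/def2-SVP in the gas phase stands at 16.8 kcal/mol above the minimum at the reactant end of the path; Si1-O9 is 2.22 Å long (bond order 0.16), Si1-C6 is 1.99 Å long (0.80).

Where does the transition state lie? The transition state comes at 57% of the stretch of the path in which the bonds change. On the character of this point, the blind forecast that the transition state would be central holds: the two forming and breaking bonds have made 54% of their change in bond order at the transition state, on average: by that measure (under 40% early, over 60% late) it is central; where it lies on the way, in per cent of the stretch, is another measure.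

Do Si1-O9 and Si1-C6 change together or one after the other? Si1-O9 reaches half of its change at 54% of the stretch of the path in which the bonds change; Si1-C6 reaches half of its change at 55% of that stretch. The blind forecast that Si1-O9 would change before Si1-C6 along the path stays open: the calculation does not settle it. As to the shape of the path, the forecast that the path would run in one stage holds: the path has a single stage.

How high is the barrier? The calculation gives a 26.4 kcal/mol barrier in electronic energy above the minimum at the reactant end of the path at ωB97M-V/def2-TZVP//B3LYP-D3(BJ)/def2-SVP in the gas phase. Beside it stands a 30.7 kcal/mol barrier in electronic energy above the minimum at the reactant end of the path at B3LYP-D3(BJ)/def2-SVP in the gas phase. The blind forecast of 27.0 kcal/mol for the barrier in electronic energy above the minimum at the reactant end of the path at B3LYP-D3(BJ)/def2-SVP in the gas phase came out 3.7 kcal/mol too low.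

Again Si1, O9 and C6 are the atoms to watch: 97% into the stretch of the path in which the bonds change, the electronic energy at B3LYP-D3(BJ)/def2-SVP in the gas phase stands at 9.2 kcal/mol above the minimum at the reactant end of the path; Si1-O9 is 1.74 Å long (bond order 0.73), Si1-C6 is 2.65 Å long (0.05). At 97% of that stretch the path is not yet at its end: the energy there lies 15.9 kcal/mol above the minimum at the product end of the path. The step has a -6.7 kcal/mol reaction energy in electronic energy between the minima at the two ends of the path at B3LYP-D3(BJ)/def2-SVP in the gas phase.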